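Start at the drawing, `[H]/N=[CH:6]\[O:4][CH:3](CC)[C:9](N)=O>>[H]/N=[CH:6]/[C:9](N)=O.CC[CH:3]=[O:4]`: C3 bears an ethyl group, a hydrogen, the oxygen O4 and the amide carbon C9, and O4 leads on to C6, a carbon with one hydrogen and a double bond to a nitrogen that carries a hydrogen of its own. The steps classed with this one are steps that start from one molecule, taken from two public data sets and computed anew; they share one pattern of bonds with it: a carbon-carbon bond forms, a carbon-carbon bond breaks, a carbon-oxygen bond breaks and a carbon-oxygen single bond becomes a double bond. The class takes in which changing bonds share an atom and leaves out all else in a structure; in size the members go up to 10 non-hydrogen atoms. The reactant `[H]/N=[CH:6]\[O:4][CH:3](CC)[C:9](N)=O` is one open chain. C6 is an imine carbon, held to C3 through O4 alone. C9 is the carbon of a primary amide, with its carbonyl oxygen and its amino group, and it is bonded to C3. In this step the C9-C6 bond forms, joining the amide carbon to the imine carbon. C3-C9 breaks and O4-C6 breaks, and the chain comes apart into two molecules. C3-O4 rises to a double bond. At the saddle point C3, O4, C6 and C9 form a ring of four atoms. What is new in `[H]/N=[CH:6]/[C:9](N)=O` is the bond from C6 to C9, with C6 now bearing the amide carbon in the place of O4; what is new in propanal, `CC[CH:3]=[O:4]`, is the carbonyl group, with C3 now an aldehyde carbon. Geometries from B3LYP-D3(BJ)/def2-SVP; on them electronic energies in the gas phase, barriers from the minimum at the reactant end of the path. This step's barrier reads 83.9 kcal/mol at B3LYP-D3(BJ)/def2-SVP and 88.9 kcal/mol at ωB97M-V/def2-TZVP, a move by +5.0 kcal/mol. Its class, 107 steps computed alike, has a median of +3.0 kcal/mol for that change, with eight of ten from +0.7 kcal/mol to +5.0 kcal/mol: this step lies at the upper edge of that span. The barrier at ωB97M-V/def2-TZVP of a next step computed alike is estimated by its barrier at B3LYP-D3(BJ)/def2-SVP with the class's median added, give or take 2.3 kcal/mol: the sum lay that near in eight of ten or more of the steps counted. This step's own barriers, 83.9 kcal/mol at B3LYP-D3(BJ)/def2-SVP and 88.9 kcal/mol at ωB97M-V/def2-TZVP, differ by 5.0 kcal/mol; adding the median gives 86.9 kcal/mol and leaves 2.0 kcal/mol: within the allowance. This step belongs to the 107 steps counted.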